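Question: for the step `CC(C)(C)[N+:3](=[CH2:4])[O-:8].CC[C:1]#[CH:6]>>CC[C:1]1=[CH:6][CH2:4][N:3](C(C)(C)C)[O:8]1`, how high is the barrier at each level of theory applied to its saddle point, and what is the reaction energy at each?

The ring of atoms in which the bonds change has five members at the saddle point: C4, N3, O8, C1 and C6. The step drawn here, read from left to right, is a 1,3-dipolar cycloaddition of a nitrone to an alkyne.

On the left, N3 carries a formal positive charge and a tert-butyl group. It is double-bonded to the methylene carbon C4 and single-bonded to O8, which carries a formal negative charge. In the partner, a triple bond joins C6, which bears the hydrogen, to C1, which bears the ethyl group. Two bonds form in this step: C4-C6 joins the methylene end to the terminal carbon, and O8-C1 joins the oxygen to the carbon with the ethyl group. C4-N3 drops to a single bond, and C6-C1 is drawn double in the product. The formal charges are gone from the product, where the tert-butyl group stays on N3 and the ethyl group stays on C1.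

The saddle point and the minima on both sides were optimised at B3LYP-D3(BJ)/def2-SVP. PBE0-D3(BJ)/def2-TZVP and ωB97M-V/def2-TZVP enter as single points on those geometries. What does each of these two levels do to the barrier? How high is the barrier at each of the three? And what is the reaction energy at each?

Unless something else is named, an energy here is an electronic energy at B3LYP-D3(BJ)/def2-SVP in the gas phase and a barrier is counted from the separated molecules. In the calculation, going from B3LYP-D3(BJ)/def2-SVP to PBE0-D3(BJ)/def2-TZVP//B3LYP-D3(BJ)/def2-SVP, in electronic energy in the gas phase, raises the barrier, counted from the separated molecules, by 2.4 kcal/mol. For the remaining level, going from B3LYP-D3(BJ)/def2-SVP to ωB97M-V/def2-TZVP//B3LYP-D3(BJ)/def2-SVP, in electronic energy in the gas phase, raises the barrier, counted from the separated molecules, by 4.9 kcal/mol. For the barrier itself, keeping the structures of the saddle point and of the minima on both sides as B3LYP-D3(BJ)/def2-SVP gave them, the barrier in electronic energy above the separated molecules in the gas phase is 7.9 kcal/mol at B3LYP-D3(BJ)/def2-SVP, 10.3 kcal/mol at PBE0-D3(BJ)/def2-TZVP and 12.8 kcal/mol at ωB97M-V/def2-TZVP.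

The other end of the path is the product, with its two new bonds. The calculation puts the step at a reaction energy of -50.5 kcal/mol between the separate, relaxed molecules of the two sides, in electronic energy at B3LYP-D3(BJ)/def2-SVP in the gas phase. Next comes a reaction energy of -52.4 kcal/mol between the separate, relaxed molecules of the two sides, in electronic energy at PBE0-D3(BJ)/def2-TZVP//B3LYP-D3(BJ)/def2-SVP in the gas phase. The third figure for the step is a reaction energy of -51.2 kcal/mol between the separate, relaxed molecules of the two sides, in electronic energy at ωB97M-V/def2-TZVP//B3LYP-D3(BJ)/def2-SVP in the gas phase.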